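Here is the step, and you start with what you can read off the structures as drawn: `COC(=O)[C:7]1=[C:8](c2ccc(C#N)cc2)[CH2:5][N:4]=[N:1][CH2:6]1>>COC(=O)[C:7]([C:8](c1ccc(C#N)cc1)=[CH2:5])=[CH2:6].[N:4]#[N:1]`. The step drawn here, read from left to right, is a retro-Diels-Alder loss of dinitrogen from a 3,6-dihydropyridazine to a diene.

Which groups sit on or next to the reacting atoms? C7 carries a methyl ester group, and C8 carries a phenyl ring with a cyano group at the position opposite its link to C8. C5 and C6 are methylene carbons, each with two hydrogens. C5 is bonded to C8 and N4, and C6 is bonded to C7 and N1.

What is the molecule on the left? It is a six-membered ring of four carbons and two adjacent nitrogens. C7 and C8 share one double bond of that ring, and N1 and N4 share the other.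

And on the right? You find two separate molecules. One is dinitrogen, made of N1 and N4 alone. The other is an open-chain diene, a row of four carbons running C5, C8, C7, C6, with a methylene carbon at each end.

Which bonds are gone? C5-N4 breaks, and C6-N1 breaks. Which bonds are new? No pair of atoms that was unbonded on the left is bonded on the right; the new double bonds lie between atoms already joined. C5-C8 rises to a double bond. C7-C6 rises to a double bond. C8-C7 drops to a single bond. N1-N4 goes from the double bond of the ring to the triple bond of dinitrogen.

Only the level of the energy changes: the geometries are those of B3LYP-D3(BJ)/def2-SVP; a reaction energy is the difference between the separate, relaxed molecules of the two sides; the energies are electronic, in the gas phase. From M06-2X/def2-TZVP to ωB97M-V/def2-TZVP this step's reaction energy goes from -36.6 kcal/mol to -36.0 kcal/mol; that is a shift of +0.6 kcal/mol. For this class (345 counted steps), the same change of level shifts the reaction energy by +1.1 kcal/mol in the median, by +0.6 kcal/mol to +1.8 kcal/mol in eight of ten; this step, one of those counted, lies at the lower end of that span. For a further step of this class, add 1.1 kcal/mol to its reaction energy at M06-2X/def2-TZVP to estimate the one at ωB97M-V/def2-TZVP, with a margin of 0.7 kcal/mol, that span's farthest reach from its median; it is the shift's spread that the margin measures: how near either level comes to the true value is another matter. Applied to this step, the rule turns -36.6 kcal/mol into -35.5 kcal/mol (plus 1.1 kcal/mol), where ωB97M-V/def2-TZVP gives -36.0 kcal/mol; 0.5 kcal/mol apart, inside the margin.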